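The alkene `COC[CH:3]=[CH2:7]` carries a methoxymethyl group and one hydrogen on C3, while its other alkene carbon, C7, is a methylene end. Its partner `[N-:6]=[N+:4]=[O:8]` is nitrous oxide, drawn with a negative charge on the terminal nitrogen N6, a positive charge on the central nitrogen N4, and the oxygen O8 at the other end of the chain. The step as drawn is `[N-:6]=[N+:4]=[O:8].COC[CH:3]=[CH2:7]>>COC[C@H:3]1[N:6]=[N:4][O:8][CH2:7]1`. The step drawn here, read from left to right, is a 1,3-dipolar cycloaddition of nitrous oxide to an alkene. Two bonds form: O8-C7 joins the oxygen to the methylene carbon, and N6-C3 joins the terminal nitrogen to the carbon bearing the methoxymethyl group. C7-C3 drops to a single bond, as does O8-N4. The product `COC[C@H:3]1[N:6]=[N:4][O:8][CH2:7]1` contains a new five-membered ring and carries no formal charges. C3 is now a stereocentre bearing N6, C7, hydrogen and the methoxymethyl group, and C7 is a ring methylene bonded to O8. Gas phase, electronic energies, barriers from the separated molecules; the geometries come from B3LYP-D3(BJ)/def2-SVP. Between B3LYP/def2-SVP and B3LYP-D3(BJ)/def2-SVP this step's barrier moves by -5.0 kcal/mol: from 28.6 kcal/mol to 23.6 kcal/mol. For that change the class's median is -5.6 kcal/mol over 284 steps computed alike; eight of ten lie between -6.5 kcal/mol and -4.7 kcal/mol; this step lies inside that span. The B3LYP-D3(BJ)/def2-SVP barrier of a next step computed alike is estimated from its B3LYP/def2-SVP barrier by adding the class's median, and 0.9 kcal/mol is the allowance: it held in eight of ten or more of these steps. Left as they are, this step's two barriers are 5.0 kcal/mol apart; the sum comes to 23.0 kcal/mol with the median, 0.6 kcal/mol away: within the allowance. The 284 steps counted include this step.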